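Start with the frontier orbitals, and meet the two molecules that own them: partner A is `[CH2:1]=[N+:4]([O-:8])CC`, which bears C1, N4 and O8, and partner B is `CC[C:3](C)=[S:2]`, which bears S2 and C3. Partner A has the HOMO of partner A at -6.0 eV at B3LYP-D3(BJ)/def2-SVP and the LUMO of partner A at -0.6 eV at B3LYP-D3(BJ)/def2-SVP. Partner B has the HOMO of partner B at -5.8 eV at B3LYP-D3(BJ)/def2-SVP and the LUMO of partner B at -1.9 eV at B3LYP-D3(BJ)/def2-SVP. Pair each HOMO with the LUMO of the other molecule, and the gap from the HOMO of partner B to the LUMO of partner A at B3LYP-D3(BJ)/def2-SVP, 5.2 eV, is larger than the gap from the HOMO of partner A to the LUMO of partner B at B3LYP-D3(BJ)/def2-SVP, 4.2 eV.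

What do these two molecules do to each other? Here is the step: `CC[N+:4](=[CH2:1])[O-:8].CC[C:3](C)=[S:2]>>CC[N:4]1[CH2:1][S:2][C@@:3](C)(CC)[O:8]1`. The step drawn here, read from left to right, is a 1,3-dipolar cycloaddition of a nitrone to a thiocarbonyl group.

Now read the structures with me. C1 is a methylene end, doubly bonded to N4, and N4 bears the formal positive charge, an ethyl group and O8, which bears the formal negative charge. S2 is doubly bonded to C3, and C3 carries a methyl group and an ethyl group. Two bonds have to form, C1-S2 and O8-C3, and they close a ring of five atoms: N4, C1, S2, C3 and O8. C1-N4 drops to a single bond, and so does S2-C3. How far has each bond come at the transition state, and what does the passage cost?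

Take charge next, and note that charges are IAO charges and bond orders are Wiberg bond orders in the IAO basis, at B3LYP-D3(BJ)/def2-SVP. Where does charge move on the way up? On partner A, you begin with O8 with a charge of -0.52 e at the reactant end of the path, and then you reach O8 with a charge of -0.44 e at the transition state. On partner B, you begin with S2 with a charge of -0.15 e at the reactant end of the path, and then you reach S2 with a charge of -0.21 e at the transition state.

How long are the new bonds at the saddle point? The optimised structure has lengths of 2.58 Å for C1-S2 and 2.07 Å for O8-C3. For scale, the path ends with C1-S2 at 1.86 Å at the product end of the path and O8-C3 at 1.46 Å. In terms of bond order, C1-S2 has made 28% of its change in bond order at the transition state, and O8-C3 has made 34% of its change in bond order. And the bonds already present? The computed structure has a C1-N4 bond order of 1.49, an S2-C3 bond order of 1.48 and an N4-O8 bond order of 1.20. Where does this point lie on the path? In the calculation, the transition state is early.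

Now for the energies. The setting, unless another is named: free energy (low modes after Grimme, 1 M), M06-2X/def2-TZVP//B3LYP-D3(BJ)/def2-SVP, the gas phase, with a barrier measured from the separated molecules.

What does it cost to bend each partner into shape? The electronic distortion energy of partner B at B3LYP-D3(BJ)/def2-SVP in the gas phase, 6.2 kcal/mol, is smaller than that of partner A, 8.5 kcal/mol. What do the bent partners give back when they meet? The calculation gives an electronic interaction energy of -21.5 kcal/mol between the two distorted partners at the transition state at B3LYP-D3(BJ)/def2-SVP in the gas phase.

How high is the climb? This step has a barrier that comes to 10.9 kcal/mol in free energy (low modes after Grimme, 1 M) above the separated molecules at M06-2X/def2-TZVP//B3LYP-D3(BJ)/def2-SVP in the gas phase. And where does it end? The path closes with a -16.2 kcal/mol reaction energy in free energy (low modes after Grimme, 1 M) between the separate, relaxed molecules of the two sides at M06-2X/def2-TZVP//B3LYP-D3(BJ)/def2-SVP in the gas phase.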